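Let us begin with what the drawing gives us, before anyone reaches for an energy. On the board stand the two partners, `CC(=O)[N-:9]/[N+:3](C)=[N:2]/C(F)(F)F` and `Br[C:1]#[CH:7]`. We read along the chain of three nitrogens. N9 at one end carries the acetyl group and the formal negative charge. N3 in the middle carries a methyl group and the formal positive charge, and it is doubly bonded to N2. N2 at the other end carries the trifluoromethyl group. On the alkyne, C1 bears the bromine and C7 bears the hydrogen.

Each end of the chain has to find one carbon of the triple bond, and the alkyne can lie across the chain in two ways. We draw both. Path 2 is `CC(=O)[N-:9]/[N+:3](C)=[N:2]/C(F)(F)F.Br[C:1]#[CH:7]>>CC(=O)[N:9]1[N:3](C)[N:2](C(F)(F)F)[C:1](Br)=[CH:7]1`. Here N2-C1 forms and N9-C7 forms, and the bromine lands on the ring carbon beside the nitrogen with the trifluoromethyl group. Path 1 is `CC(=O)[N-:9]/[N+:3](C)=[N:2]/C(F)(F)F.Br[C:1]#[CH:7]>>CC(=O)[N:9]1[N:3](C)[N:2](C(F)(F)F)[CH:7]=[C:1]1Br`. Here N2-C7 forms and N9-C1 forms, and the bromine lands beside the nitrogen with the acetyl group. Either way we get a ring of five atoms, and in both drawings N2-N3 drops to a single bond and C1-C7 drops to a double bond.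

Which way round should the alkyne lie? The forecaster reasoned that N9 would remain the nucleophilic end despite the acetyl group, and that N2 would be the electrophilic end. The forecaster reasoned that bromine would push the larger lobe of the empty alkyne orbital onto C7, and that C1 would keep the larger lobe of the filled orbital, though this picture is probably mistaken, since donation from bromine's lone pairs works the other way on both orbitals and should leave the highest filled one larger on C7 than on C1. The forecaster expected that path 2 would have the lower barrier, with N9 meeting C7 and N2 meeting C1.

Barriers are counted from the separated molecules; unless something else is named they are given in electronic energy, in the gas phase, at ωB97M-V/def2-TZVP//B3LYP-D3(BJ)/def2-SVP. As to the two barriers, the blind forecast that path 2 would have the lower barrier does not hold: the barrier in electronic energy above the separated molecules at ωB97M-V/def2-TZVP//B3LYP-D3(BJ)/def2-SVP in the gas phase on path 1, 15.1 kcal/mol, and that on path 2, 14.3 kcal/mol, are about the same. Set side by side, the barrier in electronic energy above the separated molecules at ωB97M-V/def2-TZVP//B3LYP-D3(BJ)/def2-SVP in the gas phase of path 2 and that of path 1 lie 0.8 kcal/mol apart, which counts as about the same. Path 2 and path 1 lie too close to name a winner.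

Now we turn to the saddle points themselves, and for them we need a measure: bond orders are Wiberg bond orders in the IAO basis, at B3LYP-D3(BJ)/def2-SVP. On path 2, N2-C1 has covered 25% of the way to its product bond order at the transition state of path 2, and N9-C7 has covered 30% of the way to its product bond order. On path 1, N2-C7 has covered 34% of the way to its product bond order at the transition state of path 1, and N9-C1 has covered 23% of the way to its product bond order. Taking the forming bonds of each path as a pair, the mean share of their change in bond order that the two forming bonds have made at the transition state of path 1, 29%, and that at the transition state of path 2, 28%, are about the same. How evenly do the two bonds of a path move? The synchronicity at the transition state of path 1, 0.81, is smaller than that at the transition state of path 2, 0.91. As for the place of the saddle point along the path, the transition state is early in both paths.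

Then we write the two rings at the other end of the board, `CC(=O)N1C=C(Br)N(C(F)(F)F)N1C` for path 2 and `CC(=O)N1C(Br)=CN(C(F)(F)F)N1C` for path 1. The reaction energy in electronic energy between the separate, relaxed molecules of the two sides at ωB97M-V/def2-TZVP//B3LYP-D3(BJ)/def2-SVP in the gas phase on path 2, -68.9 kcal/mol, is lower than that on path 1, -67.7 kcal/mol. The board also takes another pair of barriers: the barrier in electronic energy above the separated molecules at B3LYP-D3(BJ)/def2-SVP in the gas phase on path 1, 8.0 kcal/mol, and that on path 2, 7.8 kcal/mol, are about the same.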